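The bonds to be made and broken are named by the labels in `[H]/N=[C:7](\[O:4]C)[N:8](C)[C:9](=C)C>>C=[C:9](C)[O:4]C.C[N:8]=[C:7]=N`: C9-O4 forms, N8-C9 breaks and C7-O4 breaks. The steps of its class are taken from two public data sets and computed anew: those in which the same pattern of bonds between the same elements forms, breaks and changes in order. The reactant is a single open-chain molecule built round C7, a carbon with three neighbours. One is an imine nitrogen, joined to C7 by a double bond and bearing one hydrogen. The second is O4, which carries a methyl group. The third is N8, which carries a methyl group and C9 and has no hydrogen. C9 bears a methyl group and a methylene end joined to it by a double bond, and that double bond is drawn in reactant and product alike. The four atoms O4, C7, N8 and C9 run in a chain, with O4 and C9 as its two ends and no bond between those ends in the reactant. The step joins the two ends and takes the chain apart at two of its links: O4 passes from C7 to C9, and C9 parts from N8. At the saddle point the reacting atoms form a ring of four atoms. One molecule gives two. N8-C7 rises to a double bond. The imine nitrogen keeps its hydrogen and its double bond to C7, and the methyl groups stay on O4 and N8. The products are `C=[C:9](C)[O:4]C`, an enol ether in which C9 now bears O4, and `C[N:8]=[C:7]=N`, a carbodiimide in which C7 bears two double bonds to nitrogen. The geometries come from B3LYP-D3(BJ)/def2-SVP; the barriers, electronic energies in the gas phase, count from the minimum at the reactant end of the path. At B3LYP/def2-SVP this step's barrier is 79.0 kcal/mol, at B3LYP-D3(BJ)/def2-SVP 79.0 kcal/mol: a move by 0.0 kcal/mol. Eight of ten of the 143 steps of its class computed alike show a move between -1.0 kcal/mol and +0.3 kcal/mol, with a median of -0.3 kcal/mol: this step lies inside that span. Between B3LYP/def2-SVP and B3LYP-D3(BJ)/def2-SVP the class's median move is small, -0.3 kcal/mol: on a next step of this class computed alike it is the allowance that counts: 0.7 kcal/mol around the barrier at B3LYP/def2-SVP with the median added, as in eight of ten or more of these steps. For this step the sum is 78.7 kcal/mol and the barrier at B3LYP-D3(BJ)/def2-SVP 79.0 kcal/mol: 0.3 kcal/mol apart, within the allowance; with nothing added the two barriers lie 0.0 kcal/mol apart; this step is one of the 143 steps counted.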